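Look first at what the two drawings put around the reacting atoms. In `CC(=O)[C:4]#[N+:7][O-:6]` an acetyl group sits on C4, and C4 is joined through N7 to O6, with a formal positive charge on N7 and a negative one on O6. In `C1CC1[CH:2]=[CH2:1]` the alkene carbon C2 bears a cyclopropyl ring, while C1 is an unsubstituted methylene end. What has to happen to reach `CC(=O)[C:4]1=[N:7][O:6][C@@H:2](C2CC2)[CH2:1]1`? C4-C1 forms and O6-C2 forms, and a ring closes. The reacting atoms form a ring of five atoms at the transition state.

How high would you put the barrier from the drawings alone? The forecaster reasoned that the acetyl group should make the nitrile oxide an electron-poor partner. It reasoned that the cyclopropyl ring would feed electron density into the double bond. The forecaster concluded that this pairing should place the barrier toward the easy end of what it expected for additions of this type. For the reaction energy, the forecaster argued that trading pi bonds for two sigma bonds should release much energy. It thought that conjugation of the acetyl group with the new ring would add something, while it thought that the lost link between cyclopropyl ring and alkene would cost something.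

Now you need a convention before any number means anything: the level is ωB97M-V/def2-TZVP//B3LYP-D3(BJ)/def2-SVP in the gas phase and the energies are given in electronic energy, unless something else is named; a barrier is counted from the separated molecules. For this saddle point the calculation finds a barrier of 8.9 kcal/mol in electronic energy above the separated molecules at ωB97M-V/def2-TZVP//B3LYP-D3(BJ)/def2-SVP in the gas phase. On the height of the climb, the blind forecast of 11.5 kcal/mol for the barrier in electronic energy above the separated molecules at ωB97M-V/def2-TZVP//B3LYP-D3(BJ)/def2-SVP in the gas phase lies 2.6 kcal/mol over the calculated value. The blind forecast of -42.0 kcal/mol for the reaction energy in electronic energy between the separate, relaxed molecules of the two sides at ωB97M-V/def2-TZVP//B3LYP-D3(BJ)/def2-SVP in the gas phase lies 13.9 kcal/mol over the calculated value.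

Is that the only barrier you can quote for this saddle point? There are others, and you can walk through them one kind of energy at a time. Zero-point energy is the vibrational energy that a molecule keeps even in its lowest vibrational state. With it included you get a barrier of 9.5 kcal/mol in electronic energy with zero-point energy above the separated molecules at ωB97M-V/def2-TZVP//B3LYP-D3(BJ)/def2-SVP in the gas phase. As for the size of that step, going from electronic energy to electronic energy with zero-point energy at B3LYP-D3(BJ)/def2-SVP in the gas phase moves the barrier, counted from the separated molecules, by 0.7 kcal/mol, which counts as about the same. Next in line stands a barrier of 9.2 kcal/mol in enthalpy above the separated molecules at ωB97M-V/def2-TZVP//B3LYP-D3(BJ)/def2-SVP in the gas phase.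

What does free energy do? Here going from electronic energy to free energy (harmonic, 1 atm) at B3LYP-D3(BJ)/def2-SVP in the gas phase raises the barrier, counted from the separated molecules, by 12.7 kcal/mol. The computed result is a barrier of 21.5 kcal/mol in free energy (harmonic, 1 atm) above the separated molecules at ωB97M-V/def2-TZVP//B3LYP-D3(BJ)/def2-SVP in the gas phase. Treat the low modes differently and you read a barrier of 22.4 kcal/mol in free energy (low modes after Grimme, 1 atm) above the separated molecules at ωB97M-V/def2-TZVP//B3LYP-D3(BJ)/def2-SVP in the gas phase. Which standard state do you mean? Changing it in the harmonic treatment leaves you with a barrier of 19.7 kcal/mol in free energy (harmonic, 1 M) above the separated molecules at ωB97M-V/def2-TZVP//B3LYP-D3(BJ)/def2-SVP in the gas phase. With both changes made, the same saddle point shows a barrier of 20.5 kcal/mol in free energy (low modes after Grimme, 1 M) above the separated molecules at ωB97M-V/def2-TZVP//B3LYP-D3(BJ)/def2-SVP in the gas phase.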